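`C/[N+:5]([CH2-:4])=[CH:9]/C.C/[CH:3]=[CH:2]/CC#N`

The ring in which the bonds change has five atoms, C4, N5, C9, C2 and C3, and the reaction as drawn shows where each of them comes from: `C/[N+:5]([CH2-:4])=[CH:9]/C.C/[CH:3]=[CH:2]/CC#N>>C[N:5]1[CH2:4][C@H:3](C)[C@@H:2](CC#N)[C@H:9]1C`. As drawn, from left to right, this step is a 1,3-dipolar cycloaddition of an azomethine ylide to an alkene.

What has to happen in this ring? Two new bonds close it, C9-C2 and C4-C3. C2-C3 drops to a single bond, and C9-N5 drops to a single bond as well. C3 carries a methyl group, which serves as the reference group, and the transition state is endo.

How high is the climb to this saddle point, in which kind of energy, and from which zero? Unless something else is named, an energy here is an electronic energy at ωB97M-V/def2-TZVP on geometries from B3LYP-D3(BJ)/def2-SVP in the gas phase and a barrier is counted from the separated molecules. On that footing the calculation finds a barrier that comes to 4.5 kcal/mol above the separated molecules, in electronic energy at ωB97M-V/def2-TZVP//B3LYP-D3(BJ)/def2-SVP in the gas phase.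

What becomes of that figure as the energy gains its further terms? With zero-point energy included, the same saddle point has a barrier that comes to 6.8 kcal/mol above the separated molecules, in electronic energy with zero-point energy at ωB97M-V/def2-TZVP//B3LYP-D3(BJ)/def2-SVP in the gas phase. Enthalpy gives a barrier that comes to 5.9 kcal/mol above the separated molecules, in enthalpy at ωB97M-V/def2-TZVP//B3LYP-D3(BJ)/def2-SVP in the gas phase. The step to free energy brings a barrier that comes to 20.1 kcal/mol above the separated molecules, in free energy (harmonic, 1 atm) at ωB97M-V/def2-TZVP//B3LYP-D3(BJ)/def2-SVP in the gas phase.

Does the handling of soft vibrations matter here? The treatment of low modes after Grimme gives each vibration an entropy between that of a harmonic oscillator and that of a free rotor, the closer to the rotor the softer the vibration, while zero-point energy and enthalpy stay harmonic. Computed this way, the saddle point has a barrier that comes to 20.4 kcal/mol above the separated molecules, in free energy (low modes after Grimme, 1 atm) at ωB97M-V/def2-TZVP//B3LYP-D3(BJ)/def2-SVP in the gas phase.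

And the standard state? The harmonic treatment then gives a barrier that comes to 18.2 kcal/mol above the separated molecules, in free energy (harmonic, 1 M) at ωB97M-V/def2-TZVP//B3LYP-D3(BJ)/def2-SVP in the gas phase. The treatment of low modes gives a barrier that comes to 18.6 kcal/mol above the separated molecules, in free energy (low modes after Grimme, 1 M) at ωB97M-V/def2-TZVP//B3LYP-D3(BJ)/def2-SVP in the gas phase.

The two partners also form a complex, which offers a second zero. How far apart do the two zeros lie? Counted from the complex of the two partners the barrier in electronic energy at B3LYP-D3(BJ)/def2-SVP in the gas phase is 5.9 kcal/mol higher than counted from the separated molecules. Keep basis-set superposition in mind: with a double-zeta basis, partners that sit close use each other's basis functions, so the complex and the saddle point both come out a few kcal/mol too low relative to the separated molecules.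

What does the count from the complex come to? The calculation places there a barrier that comes to 9.1 kcal/mol above the complex of the two partners, in electronic energy at ωB97M-V/def2-TZVP//B3LYP-D3(BJ)/def2-SVP in the gas phase. The same zero carries a barrier that comes to 13.9 kcal/mol above the complex of the two partners, in free energy (harmonic, 1 atm) at ωB97M-V/def2-TZVP//B3LYP-D3(BJ)/def2-SVP in the gas phase. With low modes after Grimme it carries a barrier that comes to 12.5 kcal/mol above the complex of the two partners, in free energy (low modes after Grimme, 1 atm) at ωB97M-V/def2-TZVP//B3LYP-D3(BJ)/def2-SVP in the gas phase.

Where does the step lead, once the ring has closed? The step shows a -62.2 kcal/mol reaction energy between the minima at the two ends of the path, in electronic energy at ωB97M-V/def2-TZVP//B3LYP-D3(BJ)/def2-SVP in the gas phase. The same path shows a -55.9 kcal/mol reaction energy between the minima at the two ends of the path, in electronic energy at B3LYP-D3(BJ)/def2-SVP in the gas phase.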